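`Fc1cccc([N:7]=[N+:8]=[N-:2])c1.NC(=O)[CH:9]=[CH2:4]`

The ring in which the bonds change has five atoms at the saddle point of this step: N7, N8 and N2 of an aryl azide, with C4 and C9 of acrylamide. The reaction as drawn is `Fc1cccc([N:7]=[N+:8]=[N-:2])c1.NC(=O)[CH:9]=[CH2:4]>>NC(=O)[C@@H:9]1[N:7](c2cccc(F)c2)[N:8]=[N:2][CH2:4]1`. The azide `[N-:2]=[N+:8]=[N:7]c1cccc(F)c1` is a chain of three nitrogens on a benzene ring. N7 is the atom bonded to that ring, N8 stands in the middle of the chain with the formal positive charge, and N2 stands at its end with the formal negative charge. The ring also carries a fluorine, meta to the azide group. The alkene `[CH2:4]=[CH:9]C(N)=O` has a double bond, C9-C4, between a methylene end, C4, and C9, which bears the amide group.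

Each partner thus presents two end atoms: N7 and N2 on one side, C9 and C4 on the other. Two pairings can be drawn, and the product `NC(=O)[C@H:9]1[CH2:4][N:2]=[N:8][N:7]1c1cccc(F)c1` is the one that joins N7 to C9 and N2 to C4. This product is a triazoline, a ring of five atoms in which N7 bears the aryl group, the neighbouring C9 bears the amide group, and the methylene C4 closes the ring at N2. The formal charges of the azide group are absent from this drawing, and C9 is now a stereocentre, with one configuration drawn. Two new bonds form in this single step, N7-C9 and N2-C4, and at the transition state the amide carbonyl group is s-trans to the reacting C9-C4 double bond. How high is the barrier of this step, and how does it read in other surroundings at the same geometries?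

Energies are electronic, at B3LYP-D3(BJ)/def2-SVP; the barrier is counted from the complex of the two partners; each number in a solvent rests on single points at the gas-phase geometries and is set against the gas phase; 0.5 kcal/mol or less counts as about the same. The calculation finds a barrier of 16.1 kcal/mol in the gas phase. The conductor-like model raises the barrier by 0.6 kcal/mol in acetonitrile and raises it by 0.3 kcal/mol in toluene: the second counts as about the same as in the gas phase. The amide group stands on C9 on both sides of the arrow. SMD lowers the barrier by 0.6 kcal/mol in acetonitrile and lowers it by 1.0 kcal/mol in toluene. Between the conductor-like model and SMD the barrier differs most for toluene: by 1.3 kcal/mol, SMD's being the lower. The fluorine stands on the benzene ring on both sides of the arrow. Charges are IAO charges. The labelled atoms are the three azide nitrogens N7, N8 and N2 and the two alkene carbons C9 and C4: N7-C9 forms, N2-C4 forms, N7-N8 drops to a single bond, C9-C4 drops to a single bond, and N2-N8 is drawn double on both sides. The labelled atoms bear 0.27 e less charge, whatever its sign, at the transition state than at the reactant end of the path. Take 100 steps computed alike whose labelled atoms bear over 0.10 e less charge, signs aside, at the transition state: acetonitrile in the conductor-like model lowers the barrier in 31 of them, leaves it about the same in 36 and raises it in 33; this step is among the 33 with the higher barrier; in SMD acetonitrile lowers this step's barrier.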